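`O=[S@@:7]1[CH2:5][CH:1]=[CH:3][CH2:8][O:2]1>>O=[S:7]=[O:2].[CH2:5]=[CH:1][CH:3]=[CH2:8]`

`O=[S@@:7]1[CH2:5][C:1](c2cccc(F)c2)=[CH:3][CH2:8][O:2]1>>O=[S:7]=[O:2].Fc1cccc([C:1](=[CH2:5])[CH:3]=[CH2:8])c1`

The pair shown is made of two reactions of a single class: from left to right as drawn, a retro-hetero-Diels-Alder loss of sulfur dioxide from a sultine to a diene each time.

Same in both, the hydrogen member and the 3-fluorophenyl member: the left-hand side is a single molecule, a sultine, whose six-membered ring runs S7, C5, C1, C3, C8, O2 and back to S7, with one further oxygen doubly bonded to S7 outside the ring. The right-hand side is two separate molecules: sulfur dioxide, made up of S7, O2 and that exocyclic oxygen, and a diene with the chain C5, C1, C3, C8. Two ring bonds are gone on the right: C5-S7 and C8-O2 break. C5-C1, C3-C8 and O2-S7, drawn single on the left, each rise to a double bond. C1-C3, drawn double on the left, drops to a single bond.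

Now the one change. The hydrogen member carries a hydrogen on C1, and the 3-fluorophenyl member carries the 3-fluorophenyl group there, on each side of the arrow. C1 is itself an atom whose bonds change. On the left, the group stands on a ring carbon next to C5, with C8 two bonds along. On the right, it stands on an inner carbon of the diene, at the junction of C5-C1 and C1-C3.

For both members the reaction energy is taken between the separate, relaxed molecules of the two sides, right-hand side less left-hand side; reactants and products keep their gas-phase structures, and the solvent model is applied to these in a single-point calculation; two reaction energies within 1.0 kcal/mol of each other are too close to call; otherwise the more negative one is named as the lower; what is compared throughout is the electronic reaction energy at B3LYP-D3(BJ)/def2-SVP.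

For the reaction energy in the gas phase the calculation returns 14.4 kcal/mol for the hydrogen member and 16.5 kcal/mol for the 3-fluorophenyl member: a difference of 2.1 kcal/mol, and the hydrogen member lies lower.

In a conductor-like polarizable continuum model of acetonitrile the reaction energy of the hydrogen member is 15.5 kcal/mol and that of the 3-fluorophenyl member 18.1 kcal/mol; the two differ by 2.6 kcal/mol, with the hydrogen member the lower.

On paper, the 3-fluorophenyl member's reaction forwards and the hydrogen member's backwards add up to an exchange, whose energy is the 3-fluorophenyl member's reaction energy less the hydrogen member's.

From the gas phase to the conductor-like model of acetonitrile, +1.1 kcal/mol is the shift of the hydrogen member's reaction energy and +1.6 kcal/mol that of the 3-fluorophenyl member's: the difference goes from +2.1 kcal/mol to +2.6 kcal/mol, a change of 0.5 kcal/mol.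

For this class the count runs over 240 pairs, which draw on 221 reactions: the median sizes are 0.6 kcal/mol for the shift of a reaction energy and 0.3 kcal/mol for the change of a difference; in eight pairs out of ten the change stays at 0.7 kcal/mol or less; of 132 pairs with a lower member in the gas phase, that member is still the lower in the conductor-like model of acetonitrile in 120, the other one in none, and the call is too close in 12; this pair was itself counted.

For a pair of the class that was not counted, take the difference as it stands in the gas phase and use that value in the conductor-like model of acetonitrile: eight pairs out of ten stay within 0.7 kcal/mol; the lower member stays the lower in 120 of 132 pairs that can be ranked; for a single reaction energy the median shift is 0.6 kcal/mol, two times the difference's 0.3 kcal/mol or more; the counts compare one setting with the other and give no verdict on the continuum model.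

This pair's own difference changes by 0.5 kcal/mol between the two settings, within the rule's 0.7 kcal/mol; the hydrogen member stays the lower member, in the gas phase and in the conductor-like model of acetonitrile.

How often such an estimate holds was counted on some computed cases of the class; for further cases it may hold less often.

A basis as small as def2-SVP describes oxidised sulfur poorly. With the geometries unchanged, a better level, ωB97M-V/def2-TZVP, gives gas-phase reaction energies of +8.8 kcal/mol for the hydrogen member and +9.9 kcal/mol for the 3-fluorophenyl member.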